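How does `C[C:7]#[N+:6][CH2-:1].C/[CH:2]=[CH:3]/OC(F)(F)F>>C[C:7]1=[N:6][CH2:1][C@H:2](C)[C@H:3]1OC(F)(F)F` run, and which bonds change on the way?

Two bonds have to be made, C7-C3 and C1-C2, and as drawn no bond breaks. C3-C2, the double bond of the alkene, drops to a single bond. The four atoms to watch are C1, C7, C2 and C3.

Start with the partners as they are drawn. In the nitrile ylide, C1 is a methylene end with a formal negative charge. It is bonded to N6, which carries the formal positive charge and a triple bond to C7, and C7 bears a methyl group. In the alkene, C2 bears a methyl group and C3 bears the trifluoromethoxy group. The new bonds tie C1 and C7, the two ends of the ylide, to the two alkene carbons, so a ring closes. The product is a five-membered ring holding one nitrogen and one carbon-nitrogen double bond, and the formal charges are gone.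

As drawn, from left to right, this step is a 1,3-dipolar cycloaddition of a nitrile ylide to an alkene.

A word on how to read what comes next: unless something else is named, an energy here is an electronic energy at B3LYP-D3(BJ)/def2-SVP in the gas phase and a barrier is counted from the complex of the two partners. Likewise, the bond orders are of Wiberg's kind, in the IAO basis and the charges are IAO charges.

Where on this path does the transition state lie? The transition state lies at 37% of the stretch of the path in which the bonds change. Look at the pairs C7 and C3, C1 and C2 at that place: at 37% of the stretch of the path in which the bonds change, the electronic energy at B3LYP-D3(BJ)/def2-SVP in the gas phase is 9.8 kcal/mol above the complex of the two partners, with C7-C3 at 2.38 Å (bond order 0.24), C1-C2 at 2.48 Å (0.24).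

How high is the barrier? The calculation gives a barrier of 9.8 kcal/mol in electronic energy above the complex of the two partners at B3LYP-D3(BJ)/def2-SVP in the gas phase. Beside it stands a barrier of 11.6 kcal/mol in electronic energy above the complex of the two partners at ωB97M-V/def2-TZVP//B3LYP-D3(BJ)/def2-SVP in the gas phase.

How far have the bond changes come at the transition state? Judged by how far the bond changes have come at the transition state, 25% on average (under 40% early, over 60% late), the transition state is early; the per cent of the stretch says where it lies on the way, which is another measure.

Do the two new bonds change together or one after the other? Along the path C1-C2 and C7-C3 change together. C1-C2 and C7-C3 are about equally far along at the transition state. Along the path the bonds change in one stage.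

Where does each new bond reach the midpoint of its change? C7-C3 has made half of its change by 55% of the stretch of the path in which the bonds change, and C1-C2 has made half of its change by 53% of that stretch.

Take C7-C3 and C1-C2 once more, now on the product side of the transition state: at 99% of the stretch of the path in which the bonds change, the electronic energy at B3LYP-D3(BJ)/def2-SVP in the gas phase is 50.2 kcal/mol below the complex of the two partners, with C7-C3 at 1.72 Å (bond order 0.89), C1-C2 at 1.66 Å (0.94). At 99% of that stretch the path is not yet at its end: the energy there lies 13.6 kcal/mol above the minimum at the product end of the path. For the step the calculation gives a reaction energy that comes to -63.8 kcal/mol in electronic energy between the minima at the two ends of the path at B3LYP-D3(BJ)/def2-SVP in the gas phase. On the same geometries the more reliable ωB97M-V/def2-TZVP gives this step a reaction energy of -71.8 kcal/mol.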